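`[N-:8]=[N+:1]=[O:3].COc1ccc(C[C:2]#[CH:5])cc1`

The ring of atoms in which the bonds change has five members at the saddle point: O3, N1, N8, C2 and C5. The reaction as drawn: `[N-:8]=[N+:1]=[O:3].COc1ccc(C[C:2]#[CH:5])cc1>>COc1ccc(C[c:2]2[n:8][n:1][o:3][cH:5]2)cc1`. The step drawn here, read from left to right, is a 1,3-dipolar cycloaddition of nitrous oxide to an alkyne. Nitrous oxide is a chain of three atoms, N8, N1 and O3, drawn with a double bond in N1-N8 and another in O3-N1. N1 carries the formal positive charge, N8 the formal negative one, and O3 is uncharged. The alkyne is terminal, with C5-C2 as its triple bond. C5 carries a hydrogen, and C2 carries a methylene group that links it to a benzene ring, with a methoxy group para to that methylene. Two bonds form: O3-C5 and N8-C2, one at each end of the chain and one at each alkyne carbon. O3-N1 drops to a single bond, and C5-C2 drops to a double bond. In the product these new bonds close a ring: C5 now bears O3 and its hydrogen, and C2 bears N8 and the methylene group. In the steps of this class two molecules meet at the saddle point; either barrier is a height above the separated molecules; energies, harmonic frequencies and geometries are from B3LYP-D3(BJ)/def2-SVP, gas phase. A barrier with zero-point energy is the electronic barrier plus the change in the energy that vibrations retain at absolute zero. On this step a correction of +1.0 kcal/mol links the electronic barrier, 23.1 kcal/mol, to the barrier with zero-point energy, 24.1 kcal/mol. In the 119 steps counted for this class the median correction is +0.6 kcal/mol, four in five from +0.5 kcal/mol to +0.7 kcal/mol; this step's correction lies over that range. Adding 0.6 kcal/mol to the electronic barrier of each of these steps gave the one with zero-point energy to within 0.1 kcal/mol in at least four cases in five: the margin to keep. For this step the sum is 23.7 kcal/mol, the computed barrier 24.1 kcal/mol: a gap of 0.4 kcal/mol, outside the margin.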